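Look at `O=c1o[cH:2][cH:5][cH:4][cH:7]1.CC(=O)O[CH:9]=[C:3](C)C>>CC(=O)O[C@H:9]1[C@H:7]2C(=O)O[C@H:2]([CH:5]=[CH:4]2)[C:3]1(C)C` and find the bonds to be made and broken: C7-C9 forms, C2-C3 forms, and no bond breaks. What are the two molecules? The ring `O=c1cccco1` has six members, five carbons and one oxygen, and its carbonyl carbon stands beside that oxygen. The partner `CC(=O)OC=C(C)C` is an open chain: a carbon-carbon double bond with an acetate group, joined through its oxygen, on one end and two methyl groups on the other. The step drawn here, read from left to right, is a Diels-Alder reaction of a 2-pyrone with an alkene.

Now walk around the ring as you would with a pencil. Its double bonds are drawn at C5-C2 and C7-C4, with C4-C5 as the single bond joining them. In the product, C5-C2 drops to a single bond, C7-C4 drops to a single bond, and C4-C5 rises to a double bond. In the partner, C9-C3 drops to a single bond.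

What does each reacting atom bear? C2 carries one hydrogen and is bonded to the ring oxygen. C7 carries one hydrogen and is bonded to the carbonyl carbon. C5 and C4 each carry one hydrogen. On the partner, C9 carries one hydrogen and the oxygen of the acetate group, while C3 carries the two methyl groups and no hydrogen.

Which atom meets which? C2, the ring carbon on the oxygen, bonds to C3, the carbon with the two methyl groups. C7, the ring carbon beside the carbonyl group, bonds to C9, the carbon with the acetate group.

What do you have at the end? C2 and C7 are now bridgeheads, linked by three bridges: C5 and C4 with their double bond, C3 and C9 from the partner, and the ring oxygen with the carbonyl carbon. The acetate group stays on C9, and both methyl groups stay on C3, which now has four bonds to carbon.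

At B3LYP-D3(BJ)/def2-SVP in the gas phase: electronic energies, counted from the complex of the two partners; a bond's progress is the share made of its change in Wiberg bond order between the path's two ends. 26.0 kcal/mol up to the saddle point, -12.6 kcal/mol from end to end of the path. The saddle point has C7-C9 at 2.34 Å (bond order 0.33) and C2-C3 at 2.07 Å (bond order 0.46). There the two forming bonds have come 42% of their way on the mean; in its class, 181 steps computed alike, the median is 40% and eight of ten lie between 37% and 43%: this step lies at the upper edge of that span, within a point of its end. Of these steps the half with a reaction energy of -14.4 kcal/mol or under has its saddle points at a median of 40%, the other half at 41%: within a point of each other: in this class the two halves do not part; this step is of the less downhill half. Three classes computed alike, in the order of their median reaction energies, each with that median and with the median of how far the bonds have come at its saddle points: a 1,3-dipolar cycloaddition of an azomethine ylide to an alkyne, 131 steps: -67.7 kcal/mol, 20%; this step's class, 181 steps: -14.4 kcal/mol, 40%; a five-centre loss of nitrous acid from a nitroalkane, 46 steps: +17.8 kcal/mol, 61%. Within 3 points of the median of this step's class: there lie eight of ten or more of its steps, and so much a next step of the class has to allow for. B3LYP-D3(BJ)/def2-SVP puts this step's reaction energy too high: on the same geometries ωB97M-V/def2-TZVP gives -21.4 kcal/mol. At ωB97M-V/def2-TZVP the median reaction energy for this step's class would be about -21 kcal/mol in place of -14.4 kcal/mol.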